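`C[Si](C)(C)[C:9](=[CH2:4])[CH2:7][S@:3](C)=[O:2]`

Notes to self on this one. The ring to keep in view is the one the reacting atoms form at the saddle point: five atoms, O2, S3, C7, C9 and C4, in the step `C[Si](C)(C)[C:9](=[CH2:4])[CH2:7][S@:3](C)=[O:2]>>C[Si](C)(C)[C:9]([CH2:4][O:2][S:3]C)=[CH2:7]`.

The step drawn here, read from left to right, is a [2,3]-sigmatropic rearrangement of an allylic sulfoxide or selenoxide (the Mislow-Evans type).

Reactant: a sulfoxide. S3 carries three things as drawn: a methyl group, the oxygen O2 on a double bond, and the methylene carbon C7. The drawn structure marks S3 as a stereocentre. C7 is joined to C9, and C9 is an alkene carbon: it bears the trimethylsilyl group, with its three methyl groups on silicon, and a double bond to the terminal methylene C4. The reacting atoms therefore run as a chain, O2, S3, C7, C9, C4, and its two ends, O2 and C4, share no bond in the reactant.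

The step changes five bonds. C4-O2 forms. C7-S3 breaks. C9-C7 rises to a double bond. C4-C9 drops to a single bond. S3-O2 drops to a single bond. The methyl group on sulfur and the trimethylsilyl group on C9 stand on no bond that changes.

New in the product are the C4-O2 bond and the C9-C7 double bond. C4 now bears O2 and two hydrogens, O2 links C4 to S3, S3 holds just O2 and its methyl group and has no stereo mark as drawn, and C7 is now the terminal methylene.

Counted from the reactant at its lowest located minimum; in this class one molecule passes through the saddle point; all at B3LYP-D3(BJ)/def2-SVP in the gas phase, the geometries and harmonic frequencies too. Added here is the change in zero-point energy, the energy that a molecule's vibrations keep even at absolute zero. This reaction's barrier: 16.0 kcal/mol in electronic energy, 15.1 kcal/mol with zero-point energy; the correction is -0.9 kcal/mol. Four in five of 114 counted reactions of the class show a correction from -1.0 kcal/mol to -0.5 kcal/mol, median -0.7 kcal/mol. A margin of 0.3 kcal/mol around the electronic barrier less 0.7 kcal/mol took in at least four in five of these reactions: keep it for a further reaction. What the median correction gives here, 15.3 kcal/mol, misses the computed 15.1 kcal/mol by 0.2 kcal/mol: inside the margin. B3LYP-D3(BJ)/def2-SVP puts this step's electronic barrier too low: on the same geometries ωB97M-V/def2-TZVP gives 27.2 kcal/mol.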